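Reading the partners off the page. The diazo compound `c1ccc([CH:3]=[N+:8]=[N-:2])cc1` has a phenyl ring and one hydrogen on C3. C3 is joined to N8, which is joined to the terminal N2; N8 carries the formal plus charge and N2 the formal minus charge. The alkyne `C[C:1]#[C:7]CO` has a triple bond between C1 and C7, with a methyl group on C1 and a hydroxymethyl group on C7. The ends of the three-atom unit are C3 and N2, and the ends of the triple bond are C1 and C7, so two pairings exist.

Path 1 pairs C3 with the methyl-bearing carbon: `c1ccc([CH:3]=[N+:8]=[N-:2])cc1.C[C:1]#[C:7]CO>>C[C:1]1=[C:7](CO)[N:2]=[N:8][C@H:3]1c1ccccc1`. Here C3-C1 and N2-C7 form. Path 2 swaps the partners: `c1ccc([CH:3]=[N+:8]=[N-:2])cc1.C[C:1]#[C:7]CO>>C[C:1]1=[C:7](CO)[C@H:3](c2ccccc2)[N:8]=[N:2]1`. Here C3-C7 and N2-C1 form. Either way the product is a five-membered ring of C1, C7, N2, N8 and C3. In both drawn products C3 is a ring carbon holding the phenyl ring and its hydrogen, C3-N8 drops to a single bond, C1 and C7 are joined by a double bond, and the formal charges are gone. N2 and N8 are drawn double-bonded on both sides. The products differ in the neighbours: in the path 1 ring the hydroxymethyl-bearing C7 is bonded to N2 and the methyl-bearing C1 to C3, and in the path 2 ring the hydroxymethyl-bearing C7 is bonded to C3 and the methyl-bearing C1 to N2.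

The forecaster reasoned that the hydroxymethyl group would draw on C7 by induction, and that C1 would then be the carbon for the nucleophilic C3 to attack. The forecaster argued that the phenyl ring on C3 would sit beside the group on the carbon it attacks, and that the methyl group should be the smaller neighbour. The forecaster thought that the hydroxyl proton could reach toward N2 on path 1, and that path 2 could offer no such contact. The forecaster judged that all three effects would favour path 1. The forecaster expected that path 1 would have the lower barrier and guessed a size for the gap.

What follows is electronic energy at ωB97M-V/def2-TZVP on geometries from B3LYP-D3(BJ)/def2-SVP in the gas phase, with each barrier counted from the separated molecules, wherever nothing else is named. On the order of the two barriers: the blind forecast that path 1 would have the lower barrier does not hold: the barrier in electronic energy above the separated molecules at ωB97M-V/def2-TZVP//B3LYP-D3(BJ)/def2-SVP in the gas phase on path 1, 16.4 kcal/mol, is higher than that on path 2, 15.0 kcal/mol. The blind forecast of 2.0 kcal/mol for the gap by which path 1 would lie below the other, both barriers taken in electronic energy above the separated molecules at ωB97M-V/def2-TZVP//B3LYP-D3(BJ)/def2-SVP in the gas phase, came out 3.4 kcal/mol too large.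

The two saddle points come next. In each of them the reacting atoms form a ring of five atoms. By bond order is meant the Wiberg bond order in the IAO basis, at B3LYP-D3(BJ)/def2-SVP. Take path 1: C3-C1 has made 30% of its change in bond order at the transition state of path 1, and N2-C7 has made 24% of its change in bond order. Now the other branch: C3-C7 has made 29% of its change in bond order at the transition state of path 2, and N2-C1 has made 24% of its change in bond order. The transition state is early in both paths. The two paths are about the same in the mean share of their change in bond order that the two forming bonds have made and the synchronicity, all at the transition state.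

Back to the energies of the saddle points: path 2 is favoured over path 1, of the paths computed, and the barrier in electronic energy above the separated molecules at ωB97M-V/def2-TZVP//B3LYP-D3(BJ)/def2-SVP in the gas phase of path 1 lies 1.4 kcal/mol above that of path 2. For the two ring products, the reaction energy in electronic energy between the separate, relaxed molecules of the two sides at ωB97M-V/def2-TZVP//B3LYP-D3(BJ)/def2-SVP in the gas phase on path 2, -54.2 kcal/mol, and that on path 1, -54.5 kcal/mol, are about the same. The same two saddle points once more, on the geometry's own footing: the barrier in electronic energy above the separated molecules at B3LYP-D3(BJ)/def2-SVP in the gas phase on path 2, 10.4 kcal/mol, is lower than that on path 1, 12.4 kcal/mol.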